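`C[CH:1](O[C:7](=O)[OH:2])[CH:3]=O`

C1-C7 forms, C3-O2 forms, C1-C3 breaks and C7-O2 breaks in `C[CH:1](O[C:7](=O)[OH:2])[CH:3]=O>>C[CH:1]1O[C:7]1=O.O=[CH:3][OH:2]`. This step is classed by the bonds that change in it: a carbon-carbon bond forms, a carbon-oxygen bond forms, a carbon-carbon bond breaks and a carbon-oxygen bond breaks; the other members are steps that start from one molecule, taken from two public data sets and computed anew, that share this pattern. For the class it counts which bonds change and which of them share an atom, nothing else in the molecule; no member has more than 10 non-hydrogen atoms.

Note to self, start with the one reactant, `C[CH:1]([CH:3]=O)O[C:7](=O)[OH:2]`: a monoester of carbonic acid on one side and an aldehyde on the other. C1 is the carbon between them. It bears a methyl group, one hydrogen, the ester oxygen and the formyl carbon C3. C3 carries its own hydrogen and a doubly bonded oxygen. C7 is the carbonate carbon, with a doubly bonded oxygen, the ester oxygen that links it to C1, and the hydroxyl oxygen O2, which has the acidic hydrogen on it. As drawn, C1 and C7 are two bonds apart, through the ester oxygen, while O2 and C3 are four bonds apart, along the chain through C7 and C1. At the saddle point the reacting atoms C1, C7, O2 and C3 form a ring of four atoms. Two molecules come out. The new ring in `C[CH:1]1O[C:7]1=O` has three atoms, C1, C7 and the ester oxygen, and makes it a lactone whose C1 now bears C7 where C3 used to be. The other product is formic acid, `O=[CH:3][OH:2]`, where C3 now bears the hydroxyl oxygen O2.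

Measured from the minimum at the reactant end of the path, the two barriers share one level, B3LYP-D3(BJ)/def2-SVP in the gas phase, which also gave geometries and harmonic frequencies; in this class one molecule passes through the saddle point. A barrier with zero-point energy is the electronic barrier plus the change in the energy that vibrations retain at absolute zero. This step's barrier goes from 94.1 kcal/mol in electronic energy to 91.4 kcal/mol with zero-point energy: by -2.7 kcal/mol. Among 92 steps of this class the correction runs from -5.2 kcal/mol to -3.1 kcal/mol in four cases of five, with -4.3 kcal/mol as its median; the step told here lies over that range. A margin of 1.2 kcal/mol around the electronic barrier less 4.3 kcal/mol took in at least four in five of these steps: keep it for a further step. For this step the median correction gives 89.8 kcal/mol, the computed barrier 91.4 kcal/mol: a gap of 1.6 kcal/mol, outside the margin.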